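How far along its path does the saddle point of this step lie, how does that go with the reaction energy, and does this step go with its class?

The groups at the reacting atoms can be read off the reaction as drawn: `COC(=O)[C:4]1=[C:9](c2ccccc2Cl)[C@@H:2]2O[C@H:5]1[CH:6]=[CH:1]2>>COC(=O)[C:4]#[C:9]c1ccccc1Cl.o1[cH:2][cH:1][cH:6][cH:5]1`.

As drawn, from left to right, this step is a retro-Diels-Alder loss of an alkyne from a 7-oxanorbornadiene to a furan.

C4 carries the ester group, a methyl ester joined to C4 through its carbonyl carbon. C9 carries a phenyl ring with a chlorine on the ortho carbon. C4 and C9 are the two ends of one double bond of the reactant, and neither bears a hydrogen. C2 is bonded to C9 and C5 is bonded to C4. Each of these two atoms carries one hydrogen and the bridging oxygen, which links them. C1 and C6 are the two ends of the other double bond, each with one hydrogen, and C1 is bonded to C2 while C6 is bonded to C5.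

The reactant holds a carbon ring of six atoms, in the order C4, C9, C2, C1, C6, C5. The oxygen bridges this ring across C2 and C5 and divides it into two five-membered rings that share the oxygen: one runs through C4 and C9, the other through C1 and C6.

Two bonds break, C2-C9 and C5-C4. They are single bonds as drawn, and they are the only links between the carbons that leave and the atoms that stay with the oxygen. No pair of atoms that stand apart in the reactant becomes bonded. The two breaking bonds differ as drawn: C2-C9 ends at the carbon with the chlorophenyl group, C5-C4 at the carbon with the ester group.

C4-C9 rises to a triple bond, and this gives the alkyne `COC(=O)C#Cc1ccccc1Cl`, with the ester group on one end and the chlorophenyl group on the other. In the remaining fragment, C2-C1 rises to a double bond, C6-C5 rises to a double bond and C1-C6 drops to a single bond. The oxygen stays bonded to C2 and C5 and becomes the ring oxygen of the furan `c1ccoc1`, which has one hydrogen on each of its four carbons and bears no other group.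

Counted from the minimum at the reactant end of the path, the energies are electronic, at B3LYP-D3(BJ)/def2-SVP in the gas phase; how far a bond has come is measured by the share made of its change in Wiberg bond order from end to end of the path.

32.9 kcal/mol is the barrier, +9.8 kcal/mol the reaction energy.

At the saddle point C2-C9 measures 2.54 Å (bond order 0.22) and C5-C4 measures 1.89 Å (bond order 0.51).

On the mean the two breaking bonds have come 61% of their way at the saddle point; the 90 steps of its class computed alike show a median of 60%, eight of ten between 59% and 62%: this step lies at the upper edge of that span.

These steps split at their median reaction energy, +11.2 kcal/mol: the less uphill half has its saddle points at a median of 60%, the other half at 61%: in this class the two halves do not part clearly; this step is of the less uphill half.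

Taken class by class, 87 classes computed alike: the classes' saddle points lie at a median of 27% in the third with the most downhill median reaction energies (-107.9 kcal/mol to -31.5 kcal/mol), 39% in the middle third, 51% in the third at the uphill end (-9.5 kcal/mol to +39.7 kcal/mol); this step's class, at +11.2 kcal/mol, belongs to the last third; for related steps textbooks know this direction, the more downhill the earlier the saddle point, as the Hammond postulate. On the same geometries the more reliable ωB97M-V/def2-TZVP gives this step a barrier of 40.2 kcal/mol and a reaction energy of +14.0 kcal/mol. At ωB97M-V/def2-TZVP the median reaction energy for this step's class would be about +14 kcal/mol in place of +11.2 kcal/mol.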